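`[cH:4]1ccc[c:5]([c:7]1-[c:1]1[n:6]c(C2CCCCC2)o[c:2]1C(=[O:3])N1CCN(CC1)c1cc(Cl)ccc1)[F:9]`

The bond C1-C7 is the part that moves, and your question was how much energy it takes to turn it. This bond joins the five-membered oxazole ring to the fluorophenyl ring, as the drawing shows: `[cH:4]1ccc[c:5]([c:7]1-[c:1]1[n:6]c(C2CCCCC2)o[c:2]1C(=[O:3])N1CCN(CC1)c1cc(Cl)ccc1)[F:9]`. The amide links C2 through its carbonyl to a piperazine ring, which carries a chlorophenyl ring, and a cyclohexyl ring sits on the oxazole carbon between the ring oxygen and N6. The motion is a turn around the bond linking two aromatic rings, through the plane. Around C1-C7, C5 bears a fluorine, C4 bears a hydrogen, C2 bears an acyl carbon and N6 is bare. The source of the energies and structures is OrbMol v2, which is a neural network potential. In the flat form C2 lines up with C4, and N6 with C5.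

The forecaster studied the drawing and reasoned from the contacts in the flat form. This arrangement kept the fluorine away from the amide, but the forecaster saw H4 pressing against the amide carbon and its substituents, which was expected to force the amide further out of the oxazole plane. The forecaster also weighed the electrostatic repulsion between F9 and the lone pair on N6, although the wide exterior angles of the five-membered ring held them reasonably apart. Conjugation between the rings, greatest in the flat form, was judged to repay part of this cost, and the amide could relax by rotating almost perpendicular to the oxazole, removing most of the hard contact. The forecaster therefore settled on a modest barrier, well short of that of a crowded biaryl. At the start, the forecaster pictured the rings compromising between conjugation and these contacts, with a moderate twist and the amide turned well out of its ring plane.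

Now to your question. Barriers start from the starting minimum, in gas-phase electronic energy, except where stated. The answer is a climb of 2.8 kcal/mol in electronic energy to the saddle point. The path began from one initial conformer. The forecast of 3.5 kcal/mol for the barrier in electronic energy turned out 0.7 kcal/mol too high. The path also carries 3.5 kcal/mol as the free energy of activation at 298 K (low modes treated after Grimme) and a return barrier of 1.6 kcal/mol in electronic energy. The end lies 1.2 kcal/mol above the start in electronic energy. In free energy at 298 K, end minus start is 0.9 kcal/mol.

Next, follow the ring pair along the path. In the form it leaves the twist about C1-C7 is about 45°, at the saddle point 4°, in the form it reaches about 45°. For the twist at the start the guess, 45°, equals what was computed. C1-C7 stays at 1.47 Å throughout. The potential approximates ωB97M-V with def2-TZVPD. Now read the contacts that worried the forecaster. Where C2 passes C4, the nearest approach is O3···H4 at 2.36 Å. Where N6 passes C5, the nearest approach is N6···F9 at 2.67 Å. A second flat form, C2 beside C5, was left out.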